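The forecaster had the drawn structures, the bonds that change and the question asked, and it had no number from the calculation: no energy, no distance, no bond order. The step it looked at runs `O=C(c1c[c:7]([O:2][CH2:9][CH:5]=[CH2:6])[cH:11][cH:4][cH:3]1)C(F)(F)F>>O=C(C1=C[C:7](=[O:2])[C@@H:11]([CH2:6][CH:5]=[CH2:9])[CH:4]=[CH:3]1)C(F)(F)F`.

As drawn, from left to right, this step is a Claisen-type [3,3]-sigmatropic rearrangement of an allyl vinyl or allyl aryl ether, sulfide or amine.

Reading the left side, C7 is a ring carbon that carries the ether oxygen O2. O2 carries the allyl chain through C9, then comes C5, and C6 is the terminal methylene of that chain. C11 is the ring carbon next to C7 and bears a hydrogen. A trifluoroacetyl group stands on the same six-membered ring, meta to the oxygen. On the right side, C6 is bonded to C11, O2 has parted from C9, and O2 is now a ketone oxygen on C7. So the C11-C6 bond forms and the O2-C9 bond breaks. C7-O2 rises to a double bond, C9-C5 rises to a double bond, and C5-C6 drops to a single bond. Around the ring, C11-C7 and C11-C4 drop to single bonds, and C4-C3 rises to a double bond.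

The forecaster reasoned that a boat-shaped transition state would pay extra over a chair through eclipsing and poorer overlap. It also reasoned that surrendering the benzene ring would add its own cost to the barrier. It thought the trifluoroacetyl group would make the oxygen somewhat less electron-rich and nudge the barrier up. The forecaster judged that these costs would fix its figure for the barrier. The forecaster expected O2-C9 to be well stretched at the transition state and C11-C6 to be still fairly long. It judged that the transition state would be central, with both bonds partly made or broken.

Turning to the calculation, unless something else is named, an energy here is an electronic energy at ωB97M-V/def2-TZVP on geometries from B3LYP-D3(BJ)/def2-SVP in the gas phase and a barrier is counted from the reactant at its lowest located minimum. The transition state computed for this step is a boat. The two ends of the step differ by a reaction energy of 12.0 kcal/mol in electronic energy between the reactant and the product, each at its lowest located minimum at ωB97M-V/def2-TZVP//B3LYP-D3(BJ)/def2-SVP in the gas phase. For the climb itself, the calculation arrives at a barrier that comes to 45.8 kcal/mol in electronic energy above the reactant at its lowest located minimum at ωB97M-V/def2-TZVP//B3LYP-D3(BJ)/def2-SVP in the gas phase. The blind forecast of 36.0 kcal/mol for the barrier in electronic energy above the reactant at its lowest located minimum at ωB97M-V/def2-TZVP//B3LYP-D3(BJ)/def2-SVP in the gas phase lies 9.8 kcal/mol under the calculated value.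

The new bond settles at a C11-C6 distance of 1.57 Å at the product end of the path. The optimised structure has a C11-C6 distance of 2.24 Å at the transition state. The forecast of 2.20 Å for C11-C6 is 0.04 Å shorter than the calculated value and counts as a hit.

On the breaking side, the ether starts with an O2-C9 distance of 1.42 Å at the reactant end of the path, and the optimised structure has an O2-C9 distance of 2.23 Å at the transition state. The forecast of 2.00 Å for O2-C9 is 0.23 Å shorter than the calculated value.

Next come the bonds themselves. Charges are IAO charges and bond orders are Wiberg bond orders in the IAO basis, at B3LYP-D3(BJ)/def2-SVP. The two bonds being made and broken show a C11-C6 bond order of 0.36 at the transition state and an O2-C9 bond order of 0.23. Along the oxygen and the allyl chain stand a C7-O2 bond order of 1.49, a C9-C5 bond order of 1.55 and a C5-C6 bond order of 1.41. The ring carbons carry a C11-C7 bond order of 1.17, a C11-C4 bond order of 1.26 and a C4-C3 bond order of 1.60.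

Counted along the path, C11-C6 has made 38% of its change in bond order, and O2-C9 has made 75% of its change in bond order. On average the two forming and breaking bonds stand at 57% of their change in bond order. The path runs in one stage, and at the transition state, O2-C9 is further along than C11-C6. As to the look of the transition state, the blind forecast that the transition state would be central holds: the transition state is central.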